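I have four bonds to track in `Br[c:3]1nc[cH:2][n:9][n:5]1.COc1ccc(C[C:7]#[CH:1])cc1>>COc1ccc(C[c:7]2[c:3](Br)nc[cH:2][cH:1]2)cc1.[N:9]#[N:5]`: C3-C7 and C2-C1 form, C3-N5 and N9-C2 break. Now the structures. The six-membered ring of `Br[c:3]1nc[cH:2][n:9][n:5]1` holds three nitrogens. C3 carries the bromine and C2 carries a hydrogen. Two routes around the ring connect them: one through N5 and N9, the other through a nitrogen and a carbon. The alkyne `[CH:1]#[C:7]Cc1ccc(OC)cc1` has its triple bond between C7 and C1. C7 holds the methylene group, and C1 holds a hydrogen. In `COc1ccc(C[c:7]2[cH:1][cH:2]cn[c:3]2Br)cc1`, C3 still carries the bromine and C7 still carries the methylene group. N5 and N9 leave as `N#N`.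

So what kind of step is this? How high is its barrier? And what becomes of that number when I change the kind of energy or the method?

The step drawn here, read from left to right, is a Diels-Alder reaction of a triazine or pyridazine with an alkyne in which dinitrogen leaves in the same kinetic step. From the saddle point the path followed at this level leads down to the aromatic ring and dinitrogen and passes the bicyclic adduct's geometry without stopping at a minimum.

I need a convention before I quote any energy: here the level is ωB97M-V/def2-TZVP//B3LYP-D3(BJ)/def2-SVP in the gas phase, energies are told in electronic energy and a barrier is measured from the separated molecules, save where something else is named. My starting point is a barrier that comes to 23.4 kcal/mol above the separated molecules, in electronic energy at ωB97M-V/def2-TZVP//B3LYP-D3(BJ)/def2-SVP in the gas phase.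

I keep this saddle point and change the kind of energy, one term at a time. Zero-point energy comes in now, and that brings me to a barrier that comes to 24.0 kcal/mol above the separated molecules, in electronic energy with zero-point energy at ωB97M-V/def2-TZVP//B3LYP-D3(BJ)/def2-SVP in the gas phase. For the same swap, at B3LYP-D3(BJ)/def2-SVP in the gas phase, electronic energy with zero-point energy in place of electronic energy moves the barrier, counted from the separated molecules, by 0.6 kcal/mol: the two values count as about the same.

The enthalpy of activation is the enthalpy of the saddle point minus the enthalpy of the separated molecules at the same temperature. Here I find a barrier that comes to 23.7 kcal/mol above the separated molecules, in enthalpy at ωB97M-V/def2-TZVP//B3LYP-D3(BJ)/def2-SVP in the gas phase. For this swap, at B3LYP-D3(BJ)/def2-SVP in the gas phase, enthalpy in place of electronic energy moves the barrier, counted from the separated molecules, by 0.3 kcal/mol: the two values count as about the same.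

The harmonic treatment comes up now, and the calculation gives a barrier that comes to 37.1 kcal/mol above the separated molecules, in free energy (harmonic, 1 atm) at ωB97M-V/def2-TZVP//B3LYP-D3(BJ)/def2-SVP in the gas phase. Alongside it, at B3LYP-D3(BJ)/def2-SVP in the gas phase, free energy (harmonic, 1 atm) in place of electronic energy raises the barrier, counted from the separated molecules, by 13.7 kcal/mol. I treat the low modes differently next and arrive at a barrier that comes to 38.4 kcal/mol above the separated molecules, in free energy (low modes after Grimme, 1 atm) at ωB97M-V/def2-TZVP//B3LYP-D3(BJ)/def2-SVP in the gas phase. Then I turn to the standard state. The harmonic treatment yields a barrier that comes to 35.3 kcal/mol above the separated molecules, in free energy (harmonic, 1 M) at ωB97M-V/def2-TZVP//B3LYP-D3(BJ)/def2-SVP in the gas phase. With the Grimme treatment, I land on a barrier that comes to 36.5 kcal/mol above the separated molecules, in free energy (low modes after Grimme, 1 M) at ωB97M-V/def2-TZVP//B3LYP-D3(BJ)/def2-SVP in the gas phase.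

That settles the kinds of energy on my list. Now I hold the geometries still and change the method. The barrier in electronic energy above the separated molecules in the gas phase, always with the saddle point and the minima on both sides as optimised at B3LYP-D3(BJ)/def2-SVP, comes to 18.8 kcal/mol at B3LYP-D3(BJ)/def2-SVP, 21.8 kcal/mol at B3LYP-D3(BJ)/def2-TZVP, 20.5 kcal/mol at M06-2X/6-31G(d), 25.9 kcal/mol at ωB97X-D/def2-TZVP and 23.4 kcal/mol at ωB97M-V/def2-TZVP.

I take the three shifts one at a time. To begin, set against B3LYP-D3(BJ)/def2-SVP, B3LYP-D3(BJ)/def2-TZVP//B3LYP-D3(BJ)/def2-SVP raises the barrier, counted from the separated molecules, by 3.0 kcal/mol; both barriers are in electronic energy in the gas phase. Next, set against B3LYP-D3(BJ)/def2-SVP, M06-2X/6-31G(d)//B3LYP-D3(BJ)/def2-SVP raises the barrier, counted from the separated molecules, by 1.7 kcal/mol; both barriers are in electronic energy in the gas phase. Finally, set against B3LYP-D3(BJ)/def2-SVP, ωB97X-D/def2-TZVP//B3LYP-D3(BJ)/def2-SVP raises the barrier, counted from the separated molecules, by 7.1 kcal/mol; both barriers are in electronic energy in the gas phase.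

Where does the step lead?

The path has a -97.4 kcal/mol reaction energy between the minima at the two ends of the path, in electronic energy at B3LYP-D3(BJ)/def2-SVP in the gas phase. It also has a -99.3 kcal/mol reaction energy between the minima at the two ends of the path, in electronic energy at ωB97M-V/def2-TZVP//B3LYP-D3(BJ)/def2-SVP in the gas phase.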